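When the allyl group of this ether moves from oxygen onto the ring, what routes are open to it, and how high is each barrier?

Let's begin with what all the routes share, because all four paths start from one structure, `CO[c:10]1[c:11]([O:12][CH2:13][CH:3]=[CH2:9])[cH:8][cH:5][cH:7][cH:6]1`. Ring carbon C11 carries the oxygen O12, and O12 carries the three-carbon chain C13, C3, C9, with a double bond between C3 and C9. C11 has two ring neighbours: C8, which bears a hydrogen, and C10, which bears the methoxy group. On every path O12-C13 breaks, and the chain end C9 forms a new bond to the ring.

Here is the fork. Paths 1 and 2 close C8-C9 and end at `[CH2:13]=[CH:3][CH2:9][C@H:8]1[CH:5]=[CH:7]C=C(OC)[C:11]1=[O:12]` and `[CH2:13]=[CH:3][CH2:9][C@@H:8]1[CH:5]=[CH:7]C=C(OC)[C:11]1=[O:12]`, two drawings that are mirror images; the ether is achiral, so each path gives both enantiomers. Paths 3 and 4 close C10-C9, and both end at `[CH2:13]=[CH:3][CH2:9][C@@:10]1(OC)[CH:6]=[CH:7][CH:5]=[CH:8][C:11]1=[O:12]`. Each ring carbon is reached in two ways: the transition state is a chair on paths 1 and 3, and a boat on paths 2 and 4. In the same step C11-O12 rises to a double bond, C13-C3 rises to a double bond and C3-C9 drops to a single bond.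

That leaves three open questions. How far have the two bonds come at each transition state? What does C8 against C10 mean for the barrier? What does chair against boat mean?

Charges are IAO charges and bond orders are Wiberg bond orders in the IAO basis, at B3LYP-D3(BJ)/def2-SVP. Take path 1, the chair at C8: O12-C13 stands at 70% of its change in bond order at the transition state of path 1, and C8-C9 stands at 38% of its change in bond order. Path 3 is the chair at C10: O12-C13 stands at 78% of its change in bond order at the transition state of path 3, and C10-C9 stands at 35% of its change in bond order. Path 2 is the boat at C8: O12-C13 stands at 74% of its change in bond order at the transition state of path 2, and C8-C9 stands at 33% of its change in bond order. Path 4 is the boat at C10: O12-C13 stands at 81% of its change in bond order at the transition state of path 4, and C10-C9 stands at 36% of its change in bond order. Where along the path do these saddle points stand? The transition state is central in all four paths.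

How high does each of the four transition states stand? What follows is electronic energy at ωB97M-V/def2-TZVP on geometries from B3LYP-D3(BJ)/def2-SVP in the gas phase wherever nothing else is named, with each barrier counted from the reactant at its lowest located minimum. In the calculation, in rising order of the barrier in electronic energy above the reactant at its lowest located minimum at ωB97M-V/def2-TZVP//B3LYP-D3(BJ)/def2-SVP in the gas phase: path 1, 38.0 kcal/mol; path 3, 40.9 kcal/mol; path 4, 43.5 kcal/mol; path 2, 45.0 kcal/mol. Now put the two chairs side by side: path 1 is favoured over path 3, of the paths computed. Between them, the barrier in electronic energy above the reactant at its lowest located minimum at ωB97M-V/def2-TZVP//B3LYP-D3(BJ)/def2-SVP in the gas phase of path 3 lies 2.9 kcal/mol above that of path 1. The boats are measured against path 1 as well. For the boat at C10, the barrier in electronic energy above the reactant at its lowest located minimum at ωB97M-V/def2-TZVP//B3LYP-D3(BJ)/def2-SVP in the gas phase of path 4 lies 5.5 kcal/mol above that of path 1. For the boat at C8, the barrier in electronic energy above the reactant at its lowest located minimum at ωB97M-V/def2-TZVP//B3LYP-D3(BJ)/def2-SVP in the gas phase of path 2 lies 7.0 kcal/mol above that of path 1.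

A second set of barriers comes from the method that supplied the geometries. Path 1 has a barrier on path 1 of 32.0 kcal/mol in electronic energy above the reactant at its lowest located minimum at B3LYP-D3(BJ)/def2-SVP in the gas phase, and path 3 has a barrier on path 3 of 33.7 kcal/mol in electronic energy above the reactant at its lowest located minimum at B3LYP-D3(BJ)/def2-SVP in the gas phase. Path 2 has a barrier on path 2 of 36.2 kcal/mol in electronic energy above the reactant at its lowest located minimum at B3LYP-D3(BJ)/def2-SVP in the gas phase, and path 4 has a barrier on path 4 of 36.2 kcal/mol in electronic energy above the reactant at its lowest located minimum at B3LYP-D3(BJ)/def2-SVP in the gas phase.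

What sets the transition states apart? Look at the atoms themselves, starting with the oxygen that is leaving the chain: in rising order of the charge on O12 at the transition state: path 3, -0.47 e, and path 4, -0.47 e, and path 2, -0.46 e, about the same; path 1, -0.43 e. At the ring carbon that meets C9, the chairs show -0.15 e on C8 at the transition state of path 1 beside 0.19 e on C10 at the transition state of path 3. The boats show -0.15 e on C8 at the transition state of path 2 beside 0.17 e on C10 at the transition state of path 4.

Now the products. In rising order of the reaction energy in electronic energy between the separate, relaxed molecules of the two sides at ωB97M-V/def2-TZVP//B3LYP-D3(BJ)/def2-SVP in the gas phase: path 1, 7.7 kcal/mol, and path 2, 7.7 kcal/mol, about the same; path 3, 11.0 kcal/mol, and path 4, 11.0 kcal/mol, about the same. Does the reaction energy go along with the barrier here?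

Among the four paths, in two of the four pairs that differ in both, the lower barrier in electronic energy above the reactant at its lowest located minimum at ωB97M-V/def2-TZVP//B3LYP-D3(BJ)/def2-SVP in the gas phase goes with the lower reaction energy between the separate, relaxed molecules of the two sides, in the other two with the higher: the two do not go one way together; in two further pairs the barrier differs though the reaction energy does not.

And does the progress of O12-C13 at the transition state go along with the barrier?

Among the four paths, in two of the three pairs that differ in both, the lower barrier in electronic energy above the reactant at its lowest located minimum at ωB97M-V/def2-TZVP//B3LYP-D3(BJ)/def2-SVP in the gas phase goes with the smaller share of its change in bond order that O12-C13 has made at the transition state, in the other one with the larger: the two do not go one way together; in three further pairs the barrier differs though that share does not.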